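`O=[S:7]1(=O)[CH2:9][CH:3]=[C:2](Cl)[C@H:1]1c1ccccc1>>O=[S:7]=O.Cl/[C:2]([CH:3]=[CH2:9])=[CH:1]/c1ccccc1`

`O=[S:7]1(=O)[CH2:9][CH:3]=[C:2](c2ncco2)[C@@H:1]1c1ccccc1>>O=[S:7]=O.c1ccc(/[CH:1]=[C:2](/c2ncco2)[CH:3]=[CH2:9])cc1`

Taken from left to right as drawn, each of the two reactions is a cheletropic loss of sulfur dioxide from a 3-sulfolene to a diene.

One swap separates the two structures: C2 carries a chlorine atom in the chloro member and an oxazole ring, bound through the carbon between its nitrogen and its oxygen, in the oxazol-2-yl member.

Left-hand side, each reaction: one molecule, a five-membered ring of one sulfur and four carbons. Atom by atom: S7 bears two oxygens and is bonded to C1 and C9; C1 bears a phenyl group; C9 is a methylene; C3 is double-bonded to C2. Right-hand side, each reaction: two molecules, sulfur dioxide and an open-chain diene running C9, C3, C2, C1.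

Bond changes, the same for both members. Gone on the right-hand side: C9-S7 and C1-S7, the two bonds that tie sulfur into the ring. C9-C3 rises to a double bond, C2-C1 rises to a double bond, and C3-C2 drops to a single bond.

Where the changed group sits: directly on C2, an atom whose bonds change. On the left-hand side, C2 is a ring atom, one bond from C1 and C3 and two bonds from S7. On the right-hand side, C2 is an inner carbon of the diene, double-bonded to C1 and single-bonded to C3.

A reaction energy is, for both members, the difference between the separate, relaxed molecules of the two sides, left-hand side subtracted from right-hand side; what is compared throughout is the reaction energy at B3LYP-D3(BJ)/def2-SVP in the gas phase; two reaction energies within 1.0 kcal/mol of each other are too close to call; otherwise the more negative one is named as the lower; the structures of reactants and products were optimised once, at B3LYP-D3(BJ)/def2-SVP, and their harmonic frequencies come from that level too; in the zero-point-corrected energy each molecule's electronic energy is raised by the zero-point energy of its harmonic vibrations.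

In electronic energy the chloro member shows a reaction energy of 6.1 kcal/mol, the oxazol-2-yl member one of 9.2 kcal/mol: a difference of 3.1 kcal/mol, and the chloro member lies lower.

The reaction energies in the zero-point-corrected energy are 2.9 kcal/mol (the chloro member) and 6.1 kcal/mol (the oxazol-2-yl member): a difference of 3.2 kcal/mol, and the chloro member lies lower.

The oxazol-2-yl member's reaction energy less the chloro member's equals the energy of an exchange on paper, in which the oxazol-2-yl member's reaction runs forwards and the chloro member's backwards.

The step from electronic energy to the zero-point-corrected energy changes the reaction energy of the chloro member by -3.2 kcal/mol and that of the oxazol-2-yl member by -3.1 kcal/mol; that takes the difference from +3.1 kcal/mol to +3.2 kcal/mol: a change of 0.1 kcal/mol.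

From 286 reactions of this class 406 pairs were formed and counted: a pair's difference changes by a median of 0.2 kcal/mol, against 3.5 kcal/mol for a reaction energy alone, both as sizes; in eight pairs out of ten the change is 0.3 kcal/mol or less; a lower member can be named in electronic energy in 299 pairs: in the zero-point-corrected energy the same member is lower in 292, the other in none, and the call is too close in 7; the pairs counted for the class include this pair.

If a further pair from the class is to be judged, no correction is applied: the difference in electronic energy is taken over in the zero-point-corrected energy, and eight times out of ten that misses by 0.3 kcal/mol or less; the lower member stays the lower in 292 of 299 pairs that can be ranked; for a single reaction energy the median shift is 3.5 kcal/mol: at least twice a difference's 0.2 kcal/mol; what is measured is the change of the kind of energy, not the error of the harmonic treatment.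

For this pair the rule is off by 0.1 kcal/mol, a miss within the 0.3 kcal/mol that covers eight pairs in ten; and the chloro member keeps the lower reaction energy from electronic energy to the zero-point-corrected energy.

How often such an estimate holds was counted on some computed cases of the class; for further cases it may hold less often.

With the geometries unchanged, a better level, ωB97M-V/def2-TZVP, gives electronic reaction energies of +15.2 kcal/mol for the chloro member and +18.6 kcal/mol for the oxazol-2-yl member.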